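I start at the far end of the drawing. Here is the molecule: `O=C(NCc1ccc(F)cc1)c1n[c:1]([C@@H:2]2[NH:3][CH2:7][CH2:6][CH2:4][CH2:5]2)nc(O)c1O`. A fluorine sits on a benzene ring. I cross that ring and pass a methylene group. Then I reach an amide nitrogen. The amide carbonyl carbon is bonded to a pyrimidine ring. Neighbouring carbons of that ring carry hydroxyl groups. C1 lies between the ring nitrogens of the pyrimidine. C1 is bonded to C2, and C2 opens a saturated ring. I follow it by its bonds: C2-C5, C5-C4, C4-C6, C6-C7, C7-N3, and N3 back to C2.

No bond forms or breaks: this is a piperidine ring passing out of its chair. C5, C4, C6 and C7 are plain methylene groups. The pyrimidine with its amide arm hangs on C2, and H3 hangs on N3. Behind both geometries and energies stands a neural network potential, OrbMol v2.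

The drawing leaves questions open, and I write them down. Does C1 stand axial or equatorial on C2? Does H3 stand axial or equatorial on N3? What shape does the ring reach at the end? Does N3 change its pyramid along the way? How far does the ring pucker change? How tall is the climb, and where does the path end on the energy scale?

I take the shapes first. In the chair, C1 on C2 is equatorial and H3 on N3 is axial. The two minima are a chair and a twist-boat. The sum of the three bond angles at N3 is about 330° in the chair, 331° at the top and about 330° in the twist-boat. The total pucker of the ring moves from 0.54 Å through 0.55 Å at the top to 0.75 Å.

The potential was fitted to ωB97M-V in def2-TZVPD. Now I turn to the energies. Barriers count from the starting minimum, in gas-phase electronic energy, unless noted. The ring needs a climb of 11.2 kcal/mol in electronic energy to the saddle point, and the step carries a free energy barrier of 10.7 kcal/mol at 298 K (low modes after Grimme). The path started from one initial conformer. I go on past the top. The twist-boat lies behind 5.2 kcal/mol in electronic energy for the reverse step. Counted from the start, the final form is 6.0 kcal/mol higher in electronic energy. The free energy of the step at 298 K comes to 5.8 kcal/mol. I end my walk at the twist-boat. This is the first leg of a ring inversion; the way on to the other chair was not computed.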